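`C[n:5]1[n:7][n:9][c:6](-c2c(F)c(F)c(F)c(F)c2F)[n:1]1`

How high is the barrier of the step below, and from where, at which level and in which medium is that number counted? The reactant is a five-membered ring of four nitrogen atoms and one carbon atom. A methyl group sits on N5 and a pentafluorophenyl group sits on C6, while N7 and N9 carry no substituent. N1 stands between N5 and C6 in the ring.

The reaction as drawn is `C[n:5]1[n:7][n:9][c:6](-c2c(F)c(F)c(F)c(F)c2F)[n:1]1>>C[N-:5][N+:1]#[C:6]c1c(F)c(F)c(F)c(F)c1F.[N:7]#[N:9]`.

As drawn, from left to right, this step is a loss of dinitrogen from a 2,5-disubstituted tetrazole to a nitrile imine.

The bonds C6-N9 and N5-N7 break. N7 and N9 leave as dinitrogen, and N1 stays bonded to N5 and to C6. The drawn product has a triple bond between C6 and N1, a negative formal charge on N5 and a positive formal charge on N1. The methyl group stays on N5 and the pentafluorophenyl group stays on C6.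

From the structures one would expect the barrier to be set by the destruction of an aromatic ring. The forecaster reasoned that the pentafluorophenyl group would lower both the barrier and the reaction energy a little. It argued that this group would be conjugated with the forming nitrile and would stabilize the dipole somewhat. It reasoned that the negative charge would sit mainly on N5 and that the effect would stay small. The forecaster judged that giving up two ring bonds and the ring's aromatic stabilization would be repaid only in part by the dinitrogen triple bond and a moderately stable dipole. The step should then be uphill in electronic energy.

What follows is electronic energy at ωB97M-V/def2-TZVP on geometries from B3LYP-D3(BJ)/def2-SVP in the gas phase wherever nothing else is named, with each barrier counted from the reactant at its lowest located minimum.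

The calculation gives a barrier in electronic energy above the reactant at its lowest located minimum at ωB97M-V/def2-TZVP//B3LYP-D3(BJ)/def2-SVP in the gas phase that comes to 50.5 kcal/mol. On the height of this climb, the blind forecast of 38.0 kcal/mol for the barrier in electronic energy above the reactant at its lowest located minimum at ωB97M-V/def2-TZVP//B3LYP-D3(BJ)/def2-SVP in the gas phase was 12.5 kcal/mol too low.

The count can also start on the path itself, which yields a barrier in electronic energy above the minimum at the reactant end of the path at ωB97M-V/def2-TZVP//B3LYP-D3(BJ)/def2-SVP in the gas phase that comes to 50.5 kcal/mol.

Next comes the level of theory. With the saddle point and the minima on both sides kept as optimised at B3LYP-D3(BJ)/def2-SVP, the barrier in electronic energy above the reactant at its lowest located minimum in the gas phase comes to 42.2 kcal/mol at B3LYP-D3(BJ)/def2-SVP, 38.9 kcal/mol at B3LYP-D3(BJ)/def2-TZVP, 49.4 kcal/mol at M06-2X/6-311+G(d,p) and 50.5 kcal/mol at ωB97M-V/def2-TZVP. Against the level of the geometries, in electronic energy in the gas phase, the change from B3LYP-D3(BJ)/def2-SVP to B3LYP-D3(BJ)/def2-TZVP//B3LYP-D3(BJ)/def2-SVP lowers the barrier, counted from the reactant at its lowest located minimum, by 3.3 kcal/mol. Measured the same way, in electronic energy in the gas phase, the change from B3LYP-D3(BJ)/def2-SVP to M06-2X/6-311+G(d,p)//B3LYP-D3(BJ)/def2-SVP raises the barrier, counted from the reactant at its lowest located minimum, by 7.2 kcal/mol.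

As for the medium, going from the gas phase to a conductor-like polarizable continuum model of toluene at B3LYP-D3(BJ)/def2-SVP, in electronic energy, raises the barrier, counted from the reactant at its lowest located minimum, by 2.2 kcal/mol, and going from the gas phase to the SMD (solvation model based on density) continuum model of toluene at B3LYP-D3(BJ)/def2-SVP, in electronic energy, raises the barrier, counted from the reactant at its lowest located minimum, by 2.8 kcal/mol. For a second solvent, going from the gas phase to a conductor-like polarizable continuum model of acetonitrile at B3LYP-D3(BJ)/def2-SVP, in electronic energy, raises the barrier, counted from the reactant at its lowest located minimum, by 3.8 kcal/mol, and going from the gas phase to the SMD (solvation model based on density) continuum model of acetonitrile at B3LYP-D3(BJ)/def2-SVP, in electronic energy, raises the barrier, counted from the reactant at its lowest located minimum, by 4.8 kcal/mol.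

The step has a reaction energy of 21.1 kcal/mol in electronic energy between the minima at the two ends of the path at B3LYP-D3(BJ)/def2-SVP in the gas phase. Its ends show a reaction energy of 23.7 kcal/mol in electronic energy between the minima at the two ends of the path at ωB97M-V/def2-TZVP//B3LYP-D3(BJ)/def2-SVP in the gas phase. Its two sides show a reaction energy of 25.0 kcal/mol in electronic energy between the separate, relaxed molecules of the two sides at ωB97M-V/def2-TZVP//B3LYP-D3(BJ)/def2-SVP in the gas phase. The blind forecast of 22.0 kcal/mol for the reaction energy in electronic energy between the separate, relaxed molecules of the two sides at ωB97M-V/def2-TZVP//B3LYP-D3(BJ)/def2-SVP in the gas phase was 3.0 kcal/mol too low.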